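A: Take `CCC/[CH:9]=[CH:1]/[O:7][CH2:5]/[CH:6]=[CH:2]/C>>CCC[C@@H:9]([C@@H:2](C)[CH:6]=[CH2:5])[CH:1]=[O:7]`. C9-C2 has to form and O7-C5 has to break. Those are the two bonds made and broken.

B: Where do C9 and C2 stand in the reactant?

A: At the two ends of an open chain of six atoms: C9, C1, O7, C5, C6, C2. C9 and C1 share one double bond, and C9 carries the propyl group. C6 and C2 share the other double bond, and C2 carries the methyl group. O7 links C1 to the methylene carbon C5.

B: So the chain joins at its ends and comes apart in its middle?

A: Yes. O7-C5 is the middle bond of the chain, and C9-C2 links the two end atoms.

B: What becomes of the two double bonds?

A: Each shifts along the chain. C9-C1 drops to a single bond and C1-O7 rises to a double bond, so C1 ends up as the carbon of an aldehyde group. C6-C2 drops to a single bond and C5-C6 rises to a double bond, so C5 ends up as the methylene end of a vinyl group.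

B: Does anything enter or leave?

A: Nothing does. Reactant and product are isomers, and the oxygen O7 simply stays with C1.

B: What surrounds the new bond in the product?

A: C9 holds the propyl group, the aldehyde carbon C1 and C2. C2 holds the methyl group, C6 of the vinyl group and C9. C9 and C2 are both stereocentres in the product as drawn.

B: And the shape at the saddle point?

A: In the calculation the reacting atoms form a ring of six atoms there, in a boat.

B: Each number in a solvent rests on single points at the gas-phase geometries, in electronic energy at B3LYP-D3(BJ)/def2-SVP, and is set against the gas phase; the barrier is counted from the minimum at the reactant end of the path; up to 0.5 kcal/mol counts as about the same.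

A: The calculation gives the step a barrier of 29.6 kcal/mol in the gas phase.

B: In acetonitrile the conductor-like model lowers the barrier by 2.0 kcal/mol and SMD lowers it by 1.3 kcal/mol.

A: In toluene the conductor-like model lowers the barrier by 1.0 kcal/mol and SMD lowers it by 0.5 kcal/mol: the second counts as about the same as in the gas phase.

B: Acetonitrile leaves the barrier 1.0 kcal/mol below where toluene leaves it, both in the conductor-like model.

A: By charge is meant the IAO charge.

B: The labelled atoms are C9, C1, O7, C5, C6 and C2 as drawn: at them C9-C2 forms, O7-C5 breaks, C1-O7 and C5-C6 rise to double bonds, and C9-C1 and C6-C2 drop to single bonds.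

A: Signs aside, the labelled atoms bear 0.20 e more charge at the transition state than at the reactant end of the path. In every 100 steps computed alike whose labelled atoms bear over 0.10 e more charge, signs aside, at the transition state, acetonitrile in the conductor-like model lowers the barrier in 71, raises it in 9 and leaves it about the same in 20: this step belongs to the 71 with the lower barrier; in SMD acetonitrile lowers this step's barrier.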